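Question: by what path do `[NH:4]=[NH+:6][NH-:1]` and `CO[CH:7]=[CH2:9]` join to give the ring `CO[C@H:7]1[NH:1][NH:6][NH:4][CH2:9]1`, and how high is the barrier on that path?

Begin with the groups on the reacting atoms. The first molecule is a chain of three nitrogens, each carrying one hydrogen. N1 is an end atom with the formal negative charge, N6 is the central atom with the formal positive charge, and N4 is the other end, joined to N6 by a double bond. In the second molecule, C7 carries a methoxy group and one hydrogen, C9 is a methylene end, and a double bond joins the two carbons.

Now compare the two sides of the reaction. Two bonds form: N4-C9 joins the double-bonded end of the chain to the methylene end, and N1-C7 joins the negatively charged end to the carbon with the methoxy group. N4-N6 drops to a single bond, and C9-C7 drops to a single bond. N6-N1 is drawn as a single bond on both sides. The ring of the product has five atoms, in the sequence C7, N1, N6, N4, C9. The methoxy group stays on C7, each nitrogen keeps its hydrogen, and the product carries no formal charges.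

Three questions remain open. How high is the barrier? Where on the path does the transition state lie? Do the two new bonds change together or one after the other?

Two conventions apply from here on. Unless something else is named, an energy here is an electronic energy at B3LYP-D3(BJ)/def2-SVP in the gas phase, and a barrier is counted from the complex of the two partners. Charges are IAO charges and bond orders are Wiberg bond orders in the IAO basis.

Follow the path from the reactant end, and look at the two contacts between the ends of the nitrogen chain and the two carbons: at 46% of the stretch of the path in which the bonds change the electronic energy at B3LYP-D3(BJ)/def2-SVP in the gas phase is 18.7 kcal/mol above the complex of the two partners, with N4-C9 at 2.08 Å (bond order 0.45), N1-C7 at 2.20 Å (0.37).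

Next comes the height of the barrier. The climb comes out as a barrier in electronic energy above the complex of the two partners at B3LYP-D3(BJ)/def2-SVP in the gas phase that comes to 18.7 kcal/mol. Beside it stands a barrier in electronic energy above the complex of the two partners at ωB97M-V/def2-TZVP//B3LYP-D3(BJ)/def2-SVP in the gas phase that comes to 21.0 kcal/mol.

Then comes the position of the summit. In the calculation, the reacting atoms form a ring of five atoms at the transition state, and its shape is exo. On the location, the transition state lies at 46% of the stretch of the path in which the bonds change. Judged by how far the bond changes have come, the transition state is central.

That leaves the question of how the bond changes are timed. Along the path the bonds change in one stage. Taking each new bond in turn, N4-C9 reaches half of its change at 50% of the stretch of the path in which the bonds change. For the other new bond, N1-C7 reaches half of its change at 55% of that stretch.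

Now look at the same two contacts towards the product end of the stretch, where the ring of the product takes shape: at 96% of the stretch of the path in which the bonds change the electronic energy at B3LYP-D3(BJ)/def2-SVP in the gas phase is 20.6 kcal/mol below the complex of the two partners, with N4-C9 at 1.52 Å (bond order 0.98), N1-C7 at 1.65 Å (0.89).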